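`Br/[CH:2]=[CH:6]/[CH:7]=[CH2:8].C1CC1[CH:3]=[O:4]`

Six atoms carry the whole change in this step: C2, C6, C7 and C8 of the bromodiene `C=C/C=C/Br`, and C3 and O4 of the aldehyde `O=CC1CC1`. At the saddle point these reacting atoms form a ring of six, in the endo arrangement. Read from the drawn structures, `Br/[CH:2]=[CH:6]/[CH:7]=[CH2:8].C1CC1[CH:3]=[O:4]>>Br[C@@H:2]1[CH:6]=[CH:7][CH2:8][O:4][C@@H:3]1C1CC1`, the bookkeeping is simple. C2-C3 forms and C8-O4 forms. C2-C6 drops to a single bond, C7-C8 drops to a single bond, and C3-O4 drops to a single bond, while C6-C7 rises to a double bond. The bromine stays on C2 and the cyclopropyl group stays on C3, so the product `Br[C@@H]1C=CCO[C@@H]1C1CC1` has these two substituents on neighbouring ring carbons.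

The saddle point and the minima on both sides were optimised at B3LYP-D3(BJ)/def2-SVP in the gas phase; every other level discussed below is a single point on those geometries. Two questions are open. How high is the barrier at the level of the geometries? And what does each of the other levels give for this one saddle point?

A convention comes before any energy: unless something else is named, an energy here is an electronic energy at B3LYP-D3(BJ)/def2-SVP in the gas phase, and a barrier is counted from the separated molecules. For the approach of the two molecules to the saddle point the calculation finds a 21.9 kcal/mol barrier in electronic energy above the separated molecules at B3LYP-D3(BJ)/def2-SVP in the gas phase. The product side is described by a reaction energy of -23.9 kcal/mol in electronic energy between the separate, relaxed molecules of the two sides at B3LYP-D3(BJ)/def2-SVP in the gas phase.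

The other levels are now taken in the order of their names. The next one yields a 31.1 kcal/mol barrier in electronic energy above the separated molecules at B3LYP/6-31G(d)//B3LYP-D3(BJ)/def2-SVP in the gas phase, and set against B3LYP-D3(BJ)/def2-SVP, B3LYP/6-31G(d)//B3LYP-D3(BJ)/def2-SVP raises the barrier, counted from the separated molecules, by 9.2 kcal/mol, both in electronic energy in the gas phase. Its companion value for the whole step is a reaction energy of -16.5 kcal/mol in electronic energy between the separate, relaxed molecules of the two sides at B3LYP/6-31G(d)//B3LYP-D3(BJ)/def2-SVP in the gas phase.

Next come the two levels that share a second functional name, one basis set after the other. The first of them returns a 19.9 kcal/mol barrier in electronic energy above the separated molecules at PBE0-D3(BJ)/def2-SVP//B3LYP-D3(BJ)/def2-SVP in the gas phase; set against B3LYP-D3(BJ)/def2-SVP, PBE0-D3(BJ)/def2-SVP//B3LYP-D3(BJ)/def2-SVP lowers the barrier, counted from the separated molecules, by 2.0 kcal/mol, both in electronic energy in the gas phase. The second returns a 23.0 kcal/mol barrier in electronic energy above the separated molecules at PBE0-D3(BJ)/def2-TZVP//B3LYP-D3(BJ)/def2-SVP in the gas phase; set against B3LYP-D3(BJ)/def2-SVP, PBE0-D3(BJ)/def2-TZVP//B3LYP-D3(BJ)/def2-SVP raises the barrier, counted from the separated molecules, by 1.1 kcal/mol, both in electronic energy in the gas phase.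

Two names remain. As for the one, set against B3LYP-D3(BJ)/def2-SVP, ωB97M-V/def2-TZVP//B3LYP-D3(BJ)/def2-SVP raises the barrier, counted from the separated molecules, by 5.2 kcal/mol, both in electronic energy in the gas phase. As for the other, set against B3LYP-D3(BJ)/def2-SVP, ωB97X-D/def2-TZVP//B3LYP-D3(BJ)/def2-SVP raises the barrier, counted from the separated molecules, by 7.2 kcal/mol, both in electronic energy in the gas phase.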